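Notes to self on `C=CC(O)[N:8]([OH:7])[NH2:6]>>[H]/[N:6]=[N+:8](\[C@@H](O)C=C)[O-:7].[H][H]`. Start from the drawing. In `C=CC(O)[N:8]([OH:7])[NH2:6]` the nitrogen N8 carries three things: the hydroxyl group made of O7 and H7, the amino nitrogen N6, and a carbon that itself bears a hydroxyl and a vinyl group. N6 has two hydrogens, and H6 is the one that counts. The carbon side chain looks the same on both sides of the arrow. The products are `[H]/[N:6]=[N+:8](\[C@@H](O)C=C)[O-:7]` and `[H][H]`.

The bond list is short. O7-H7 breaks, N6-H6 breaks, and H7-H6 forms. In the drawn product N8-N6 rises to a double bond, N8 has a formal positive charge and O7 a formal negative one. The reacting atoms H7, O7, N8, N6 and H6 close a ring of five atoms at the transition state.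

What would one say from the structures alone? The forecaster reasoned that losing dihydrogen from O7 and N6 should be costly, since two strong bonds to hydrogen would have to give way while the new bond between the hydrogens would be only partly made. It thought that the unlike polarity of the two hydrogens should bring the cost down: the one on oxygen was pictured as protonic, and the one on nitrogen was expected to leave with hydridic character. The forecaster judged the protonic hydrogen to be the more mobile one, so it expected O7-H7 to change before N6-H6. The forecaster argued that the strong product bonds would pay off only once they were close to made, so the transition state should be late. It still expected a single stage with no hidden intermediate.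

Now the calculation, followed from the reactant end. Conventions once: energies are given in electronic energy at B3LYP-D3(BJ)/def2-SVP in the gas phase, unless something else is named, and a barrier is counted from the minimum at the reactant end of the path; bond orders are Wiberg bond orders in the IAO basis.

On the way up, the thing to look at is how the two old bonds to hydrogen stand against each other and how close H7 and H6 have come. 24% into the stretch of the path in which the bonds change, the electronic energy at B3LYP-D3(BJ)/def2-SVP in the gas phase stands at 52.3 kcal/mol above the minimum at the reactant end of the path; H7-H6 is 1.18 Å long (bond order 0.27), N6-H6 is 1.34 Å long (0.62), O7-H7 is 1.28 Å long (0.57).

Where is the top? The transition state comes at 35% of the stretch of the path in which the bonds change. For its height the calculation finds a 55.7 kcal/mol barrier in electronic energy above the minimum at the reactant end of the path at B3LYP-D3(BJ)/def2-SVP in the gas phase. Single points on the same geometries yield a 64.1 kcal/mol barrier in electronic energy above the minimum at the reactant end of the path at ωB97M-V/def2-TZVP//B3LYP-D3(BJ)/def2-SVP in the gas phase. On the height: the blind forecast of 60.0 kcal/mol for the barrier in electronic energy above the minimum at the reactant end of the path at B3LYP-D3(BJ)/def2-SVP in the gas phase came out 4.3 kcal/mol too high.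

Next question is the sequence of the two breaking bonds. O7-H7 is half changed at 34% of the stretch of the path in which the bonds change, and N6-H6 is half changed at 35% of that stretch. The blind forecast that O7-H7 would change before N6-H6 along the path does not hold: along the path O7-H7 and N6-H6 change together.

As for where the saddle point sits among the bond changes, the forecast that the transition state would be late does not hold: judged by how far the bond changes have come, the transition state is central.

Past the top, look at the far end of the stretch, at the dihydrogen pair and at its distances to N6 and O7. 94% into the stretch of the path in which the bonds change, the electronic energy at B3LYP-D3(BJ)/def2-SVP in the gas phase stands at 31.0 kcal/mol above the minimum at the reactant end of the path; H7-H6 is 0.79 Å long (bond order 0.91), N6-H6 is 1.97 Å long (0.06), O7-H7 is 1.91 Å long (0.06).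

Regarding the shape of the whole path, the blind forecast that the path would run in one stage holds: the path runs in one stage.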